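One bond has to be made in `C[Si](C)(C)C/[CH:8]=[CH:1]/[C:5](C)=[N+:3]=[N-:6]>>C[Si](C)(C)C[C@H:8]1[CH:1]=[C:5](C)[N:3]=[N:6]1`: C8-N6 closes, and no bond breaks as drawn. The double bonds of the chain move as well: C8-C1 drops to a single bond, C1-C5 rises to a double bond, and C5-N3 drops to a single bond. The reactant chain runs N6, N3, C5, C1, C8, so the new bond joins its two ends. Read round the product ring, the atoms stand in the same order. As drawn, from left to right, this step is a 1,5-electrocyclisation of a vinyldiazo compound to a 3H-pyrazole. The product as drawn holds a five-membered ring. N6 carries the formal negative charge of the reactant and N3 the formal positive charge; the drawn product has neither. C5 bears a methyl group throughout. C8 bears the trimethylsilylmethyl group, with the silicon atom one methylene group away from it. C1 and C8 each carry one hydrogen in both structures. In the product C8 is a stereocentre, with hydrogen, that group, C1 and N6 around it. The structures alone leave the energies open, and the calculation follows this one step along its path.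

Throughout, energies are given in electronic energy at B3LYP-D3(BJ)/def2-SVP in the gas phase and a barrier is counted from the minimum at the reactant end of the path, unless something else is named. Further, the charges are IAO charges and the bond orders are of Wiberg's kind, in the IAO basis. The path runs in one stage. Consider C8-N6: once 3% of the stretch of the path in which the bonds change lies behind, the electronic energy at B3LYP-D3(BJ)/def2-SVP in the gas phase has come to 14.9 kcal/mol above the minimum at the reactant end of the path; C8-N6 measures 2.64 Å (bond order 0.13). Where does the transition state lie? 38% of the stretch of the path in which the bonds change lies before the transition state. What length and bond order does C8-N6 have at that point? Once 38% of the stretch of the path in which the bonds change lies behind, the electronic energy at B3LYP-D3(BJ)/def2-SVP in the gas phase has come to 21.2 kcal/mol above the minimum at the reactant end of the path; C8-N6 measures 2.26 Å (bond order 0.41). How high is the barrier? The calculation gives a barrier of 21.2 kcal/mol in electronic energy above the minimum at the reactant end of the path at B3LYP-D3(BJ)/def2-SVP in the gas phase. Beside it stands a barrier of 21.8 kcal/mol in electronic energy above the minimum at the reactant end of the path at ωB97M-V/def2-TZVP//B3LYP-D3(BJ)/def2-SVP in the gas phase. How far has the bond change come at the transition state? Judged by how far the bond change has come at the transition state, 36% (under 40% early, over 60% late), the transition state is early; the per cent of the stretch says where it lies on the way, which is another measure. Where along the stretch does C8-N6 reach the middle of its change? C8-N6 has made half of its change by 49% of the stretch of the path in which the bonds change. Back to C8-N6, the bond that closes the ring: once 98% of the stretch of the path in which the bonds change lies behind, the electronic energy at B3LYP-D3(BJ)/def2-SVP in the gas phase has come to 1.4 kcal/mol above the minimum at the reactant end of the path; C8-N6 measures 1.58 Å (bond order 0.94). The path goes on beyond the point at 98% of that stretch: the energy there is still 10.1 kcal/mol above the minimum at the product end of the path. For the step as drawn, the calculation finds a reaction energy that comes to -8.7 kcal/mol in electronic energy between the minima at the two ends of the path at B3LYP-D3(BJ)/def2-SVP in the gas phase. On the same geometries the more reliable ωB97M-V/def2-TZVP gives this step a reaction energy of -16.2 kcal/mol.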